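We put the step on the board, `O=[N+]([O-])/[CH:2]=[CH:3]/[CH:7]=[CH2:5].CCC(=O)[C:1](C)=[CH2:6]>>CCC(=O)[C@@:1]1(C)[CH2:5][CH:7]=[CH:3][C@@H:2]([N+](=O)[O-])[CH2:6]1`, and start with what has to be made: two new bonds, C5-C1 and C2-C6. Nothing is drawn as breaking outright. C5-C7 drops to a single bond, C3-C2 drops to a single bond, C1-C6 drops to a single bond, and C7-C3 rises to a double bond. Let us read the partners slowly. C2 carries the nitro group and opens the four-carbon chain C2, C3, C7, C5. C1 carries a methyl group and the propanoyl group, and C6 is its methylene end. In the product, C1 and C2 are linked through C6 on one side and through C5, C7 and C3 on the other, so a ring of six carbons closes.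

The step drawn here, read from left to right, is a Diels-Alder reaction.

The transition state we are looking at is endo, with the propanoyl carbonyl group s-cis to the C1-C6 double bond. How high is the climb to it from the two separated molecules? And when we say "the barrier", which number do we mean? Before we quote anything, we fix a convention: unless something else is named, barriers are counted from the separated molecules and given in electronic energy, in the gas phase, at ωB97M-V/def2-TZVP//B3LYP-D3(BJ)/def2-SVP. On that footing, the saddle point stands at a barrier that comes to 18.0 kcal/mol in electronic energy above the separated molecules at ωB97M-V/def2-TZVP//B3LYP-D3(BJ)/def2-SVP in the gas phase.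

Now we walk through the kinds of energy, one at a time. Zero-point energy is the energy of vibration that a molecule keeps even at absolute zero. With it, the step shows a barrier that comes to 19.8 kcal/mol in electronic energy with zero-point energy above the separated molecules at ωB97M-V/def2-TZVP//B3LYP-D3(BJ)/def2-SVP in the gas phase. For the same swap, at B3LYP-D3(BJ)/def2-SVP in the gas phase, electronic energy with zero-point energy in place of electronic energy raises the barrier, counted from the separated molecules, by 1.8 kcal/mol.

Enthalpy comes next, and here we write down a barrier that comes to 19.0 kcal/mol in enthalpy above the separated molecules at ωB97M-V/def2-TZVP//B3LYP-D3(BJ)/def2-SVP in the gas phase. For that swap, at B3LYP-D3(BJ)/def2-SVP in the gas phase, enthalpy in place of electronic energy moves the barrier, counted from the separated molecules, by 1.0 kcal/mol: the two values count as about the same.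

Then free energy, where the board takes a barrier that comes to 33.6 kcal/mol in free energy (harmonic, 1 atm) above the separated molecules at ωB97M-V/def2-TZVP//B3LYP-D3(BJ)/def2-SVP in the gas phase. Alongside it, at B3LYP-D3(BJ)/def2-SVP in the gas phase, free energy (harmonic, 1 atm) in place of electronic energy raises the barrier, counted from the separated molecules, by 15.6 kcal/mol.

We change the treatment of the low modes and keep the standard state, which brings us to a barrier that comes to 34.2 kcal/mol in free energy (low modes after Grimme, 1 atm) above the separated molecules at ωB97M-V/def2-TZVP//B3LYP-D3(BJ)/def2-SVP in the gas phase. Here, at B3LYP-D3(BJ)/def2-SVP in the gas phase, free energy (low modes after Grimme, 1 atm) in place of electronic energy raises the barrier, counted from the separated molecules, by 16.2 kcal/mol.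

Next we change the standard state, and the harmonic treatment gives a barrier that comes to 31.7 kcal/mol in free energy (harmonic, 1 M) above the separated molecules at ωB97M-V/def2-TZVP//B3LYP-D3(BJ)/def2-SVP in the gas phase. Once again, at B3LYP-D3(BJ)/def2-SVP in the gas phase, free energy (harmonic, 1 M) in place of electronic energy raises the barrier, counted from the separated molecules, by 13.7 kcal/mol.

The low-mode treatment at that standard state gives a barrier that comes to 32.3 kcal/mol in free energy (low modes after Grimme, 1 M) above the separated molecules at ωB97M-V/def2-TZVP//B3LYP-D3(BJ)/def2-SVP in the gas phase. And for this last swap, at B3LYP-D3(BJ)/def2-SVP in the gas phase, free energy (low modes after Grimme, 1 M) in place of electronic energy raises the barrier, counted from the separated molecules, by 14.3 kcal/mol.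

What happens if we leave the structures alone and change only the method? Let us set the values side by side: on the geometries optimised at B3LYP-D3(BJ)/def2-SVP, the saddle point's and those of the minima on both sides, the barrier in electronic energy above the separated molecules in the gas phase comes to 11.1 kcal/mol at B3LYP-D3(BJ)/def2-SVP, 17.6 kcal/mol at M06-2X/def2-TZVP, 13.2 kcal/mol at PBE0-D3(BJ)/def2-TZVP, 14.8 kcal/mol at ωB97X-D/def2-SVP and 18.0 kcal/mol at ωB97M-V/def2-TZVP. Now the shifts, one by one. For the first, in electronic energy in the gas phase, the change from B3LYP-D3(BJ)/def2-SVP to PBE0-D3(BJ)/def2-TZVP//B3LYP-D3(BJ)/def2-SVP raises the barrier, counted from the separated molecules, by 2.1 kcal/mol. For the second, in electronic energy in the gas phase, the change from B3LYP-D3(BJ)/def2-SVP to ωB97X-D/def2-SVP//B3LYP-D3(BJ)/def2-SVP raises the barrier, counted from the separated molecules, by 3.7 kcal/mol. For the third, in electronic energy in the gas phase, the change from B3LYP-D3(BJ)/def2-SVP to M06-2X/def2-TZVP//B3LYP-D3(BJ)/def2-SVP raises the barrier, counted from the separated molecules, by 6.5 kcal/mol.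

Where does the step lead, once both new bonds stand?

The step has a reaction energy of -32.5 kcal/mol in electronic energy between the minima at the two ends of the path at B3LYP-D3(BJ)/def2-SVP in the gas phase.

The path shows a reaction energy of -37.4 kcal/mol in electronic energy between the minima at the two ends of the path at ωB97M-V/def2-TZVP//B3LYP-D3(BJ)/def2-SVP in the gas phase.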